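`[CH:5]#[N+:9][S-:8].C[C:7](C)=[CH:3]CC#N>>C[C:7]1(C)[CH:5]=[N:9][S:8][C@@H:3]1CC#N`

`[CH:5]#[N+:9][S-:8].C[C:7](C)=[CH:3]c1ccco1>>C[C:7]1(C)[CH:5]=[N:9][S:8][C@H:3]1c1ccco1`

One class holds both reactions shown: taken from left to right as drawn, either one is a 1,3-dipolar cycloaddition of a nitrile sulfide to an alkene.

One group is changed: the cyanomethyl member has a cyanomethyl group on C3, the 2-furyl member a 2-furyl group on C3. Left-hand side of each reaction: two molecules. One is the nitrile sulfide, a chain of C5, N9 and S8 with a triple bond C5-N9, a positive charge on N9 and a negative charge on S8. The other is the alkene, with the double bond C7-C3; C7 bears two methyl groups, C3 one hydrogen and the varied group. Right-hand side: one molecule, with a five-membered ring of one sulfur, one nitrogen and three carbons. Two new bonds close that ring in both reactions: C5-C7 forms and S8-C3 forms. C7-C3 drops to a single bond, and C5-N9 is a double bond on the right-hand side. The formal charges are gone. No pair of bonded atoms is parted outright. The varied group stands directly on C3 on both sides, an atom whose bonds change: an alkene carbon on the left, the ring carbon bonded to S8 and C7 on the right. In the cyanomethyl member a methylene carbon is attached to C3, and it carries the cyano group; in the 2-furyl member the furan carbon next to the ring oxygen is attached to C3.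

Neither the kind of energy nor the level changes: each number is an electronic reaction energy at B3LYP-D3(BJ)/def2-SVP; in the solvent model no structure is relaxed again: reactants and products stand as optimised in the gas phase; either member's reaction energy is a difference between the separate, relaxed molecules of the two sides: right-hand side less left-hand side; which member has the lower, that is the more negative, reaction energy is said only for differences above 1.0 kcal/mol.

The cyanomethyl member has a reaction energy of -44.7 kcal/mol in the gas phase, the 2-furyl member one of -40.1 kcal/mol; the cyanomethyl member's reaction energy is the lower of the two, by 4.6 kcal/mol.

In a conductor-like polarizable continuum model of toluene, -43.3 kcal/mol is computed as the reaction energy of the cyanomethyl member, -38.9 kcal/mol as that of the 2-furyl member; the cyanomethyl member's reaction energy is the lower of the two, by 4.4 kcal/mol.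

Run the 2-furyl member's reaction forwards and the cyanomethyl member's backwards, on paper: the energy of that exchange is the 2-furyl member's reaction energy less the cyanomethyl member's.

As the medium changes, the cyanomethyl member's reaction energy shifts by +1.4 kcal/mol, the 2-furyl member's by +1.2 kcal/mol; the difference between the two changes by 0.2 kcal/mol, from +4.6 kcal/mol to +4.4 kcal/mol.

For this class the count runs over 1,131 pairs, which draw on 621 reactions: one reaction energy shifts by 1.4 kcal/mol and a pair's difference by 0.4 kcal/mol (median sizes); in eight pairs out of ten the difference changes by 0.8 kcal/mol at most; ranking is possible in the gas phase for 879 pairs: in the conductor-like model of toluene the ranking comes out the same in 854, opposite in 1, too close to call in 24; this pair was itself counted.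

For one more pair from the class, take the difference as it stands in the gas phase and use that value in the conductor-like model of toluene: eight pairs out of ten stay within 0.8 kcal/mol; in 854 of the 879 ranked pairs the lower member stays the same; the 0.4 kcal/mol of a difference compares with 1.4 kcal/mol for a reaction energy on its own: at least double; the accuracy of the continuum model is not what these counts test.

In this pair the difference changes by 0.2 kcal/mol, within the rule's 0.8 kcal/mol; in the gas phase as in the conductor-like model of toluene, the lower reaction energy belongs to the cyanomethyl member.

How often such an estimate holds was counted on some computed cases of the class; for further cases it may hold less often.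

With the geometries unchanged, a better level, ωB97M-V/def2-TZVP, gives gas-phase reaction energies of -52.1 kcal/mol for the cyanomethyl member and -50.1 kcal/mol for the 2-furyl member.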